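Take the drawing, `FC(F)(F)c1cccc[n:4]1.[CH2:5]1[O:8][O:1]1>>FC(F)(F)c1cccc[n+:4]1[O-:8].[CH2:5]=[O:1]`, and look at which groups sit on or next to the reacting atoms. N4 is the ring nitrogen; it bears no substituent, and the ring carbon beside it carries the trifluoromethyl group. The step drawn here, read from left to right, is an oxidation of a pyridine at nitrogen to its N-oxide by a dioxirane. What does the dioxirane look like? It is a three-membered ring of C5, O8 and O1, where C5 is a methylene carbon with two hydrogens and each oxygen is bound to C5 and to the other oxygen. Which oxygen goes to the nitrogen? The labels tell you: O8. The N4-O8 bond forms, a new bond at the ring nitrogen. O8-O1 breaks and O8-C5 breaks, so the three-membered ring is lost. O1-C5 rises to a double bond. What is new on the right? N4 now bears a formal positive charge, O8 is bound to N4 alone and bears a formal negative charge, and C5 and O1 stand as formaldehyde.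

Counted from the separated molecules: electronic energies, gas phase, geometries from B3LYP-D3(BJ)/def2-SVP throughout. Between M06-2X/def2-TZVP and ωB97M-V/def2-TZVP this step's barrier moves by -3.5 kcal/mol: from 30.0 kcal/mol to 26.5 kcal/mol. Computed alike, 33 steps of its class show a median move of -3.4 kcal/mol; eight of ten moves range from -3.6 kcal/mol to -3.2 kcal/mol: this step lies inside that span. Take what M06-2X/def2-TZVP gives for the barrier of a next step computed alike, add the class's median, and the result estimates the ωB97M-V/def2-TZVP barrier within an allowance of 0.2 kcal/mol: it held in eight of ten or more of these steps. This step's own barriers, 30.0 kcal/mol at M06-2X/def2-TZVP and 26.5 kcal/mol at ωB97M-V/def2-TZVP, differ by 3.5 kcal/mol; after the median is added the sum, 26.6 kcal/mol, stands 0.1 kcal/mol away, within the allowance. This step does not belong to the 33 steps counted.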